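How far along its path does the saddle point of this step lie, and where does that place the step among the others of its class?

As drawn in `C[N-:7][N+:8]#[C:9]C(F)(F)F.Fc1cc(F)cc([C:6]#[N:2])c1>>C[n:7]1[n:8][c:9](C(F)(F)F)[n:2][c:6]1-c1cc(F)cc(F)c1`, a methyl group sits on N7, a trifluoromethyl group sits on C9, and a benzene ring bearing two fluorine atoms sits on C6. N8 carries no group of its own: it is joined to N7 and to C9 and to nothing else. N2 is the end atom of the cyano group and is joined to C6 alone. The two fluorine atoms stand meta to the ring carbon that holds C6. The two ring positions next to that carbon carry hydrogen. As drawn, from left to right, this step is a 1,3-dipolar cycloaddition of a nitrile imine to a nitrile.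

The nitrile imine, `C[N-:7][N+:8]#[C:9]C(F)(F)F`, offers a chain of three reacting atoms, N7, N8 and C9. It has a formal negative charge on N7 and a formal positive charge on N8, and N8 is joined to C9 by a triple bond as drawn. The nitrile, `[N:2]#[C:6]c1cc(F)cc(F)c1`, is a neutral molecule and offers the triple bond between C6 and N2.

Two bonds form between the partners. C9-N2 joins the carbon end of the chain to the nitrogen of the cyano group. N7-C6 joins the nitrogen end of the chain to the carbon of the cyano group. No bond breaks as drawn: N8 stays joined to N7 and to C9, and N2 stays joined to C6. At the saddle point the reacting atoms form a ring of five atoms.

The product, `C[n:7]1[n:8][c:9](C(F)(F)F)[n:2][c:6]1-c1cc(F)cc(F)c1`, carries no formal charge. Its ring runs from N7 to N8, then to C9, then to N2, then to C6 and back to N7. Each group stays on its atom: the methyl group on N7, the trifluoromethyl group on C9 and the fluorinated benzene ring on C6. The methyl group and the benzene ring therefore stand on neighbouring ring atoms, and C9 lies between N8 and N2.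

A bond's progress is the share made of its change in Wiberg bond order from end to end of the path; the energies, electronic, in the gas phase, at B3LYP-D3(BJ)/def2-SVP, count from the complex of the two partners. 10.9 kcal/mol up to the saddle point, -80.7 kcal/mol from end to end of the path. At the saddle point C9-N2 measures 2.05 Å (bond order 0.30) and N7-C6 measures 2.46 Å (bond order 0.15). There the two forming bonds have come 17% of their way on the mean; in its class, 47 steps computed alike, the median is 17% and eight of ten lie between 15% and 18%: this step lies at that median. These steps split at their median reaction energy, -78.0 kcal/mol: the more downhill half has its saddle points at a median of 17%, the other half at 17%: within a point of each other: in this class the two halves do not part; this step is of the more downhill half. Beside two other classes computed alike, from the most downhill on, each with its median reaction energy and the median of how far the bonds have come at its saddle points: this step's class, 47 steps: -78.0 kcal/mol, 17%; a 1,3-dipolar cycloaddition of a diazo compound to an alkene, 675 steps: -23.3 kcal/mol, 34%; a cheletropic loss of sulfur dioxide from a 3-sulfolene to a diene, 495 steps: +1.0 kcal/mol, 54%. In this step's class the bonds have come within 2 points of the class's median in eight of ten or more of the steps: so much to allow for on a next step of the class. At the more reliable ωB97M-V/def2-TZVP the median reaction energy for the 1,3-dipolar cycloaddition of a diazo compound to an alkene would be about -31 kcal/mol in place of -23.3 kcal/mol. At ωB97M-V/def2-TZVP the median reaction energy for the cheletropic loss of sulfur dioxide from a 3-sulfolene to a diene would be about +14 kcal/mol in place of +1.0 kcal/mol.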